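`C[C:4](=[O:1])[C:8](C1CCC1)=[C:9]=[O:7].FC(F)(F)[CH:10]=[O:6]>>C[C:4]1=[C:8](C2CCC2)[C:9](=[O:7])[O:6][C@@H:10](C(F)(F)F)[O:1]1`

`C[C:4](=[O:1])[C:8](C(F)(F)F)=[C:9]=[O:7].FC(F)(F)[CH:10]=[O:6]>>C[C:4]1=[C:8](C(F)(F)F)[C:9](=[O:7])[O:6][C@@H:10](C(F)(F)F)[O:1]1`

The two reactions drawn here belong to one class: read from left to right, each is a [4+2] cycloaddition of an alpha-oxoketene with a carbonyl compound to a 1,3-dioxin-4-one.

One group separates the two structures: the substituent on C8, a cyclobutyl ring in the cyclobutyl member and a trifluoromethyl group in the trifluoromethyl member. In each member the alpha-oxoketene carries an acetyl group, with carbonyl carbon C4 and oxygen O1, and a ketene unit made up of C8, C9 and O7; C4 is bonded directly to C8. The partner is the same molecule in both members: trifluoroacetaldehyde, with its carbonyl bond C10-O6 and a trifluoromethyl group on C10. Two bonds form, alike in both members: O1-C10 joins the acetyl oxygen to the aldehyde carbon, and C9-O6 joins the ketene carbon to the aldehyde oxygen. No bond is drawn as breaking. Within the drawn skeleton, C10-O6, O1-C4 and C8-C9 each drop to a single bond, and C4-C8 rises to a double bond. The varied group stands on C8, an atom that forms neither new bond; its neighbour C9 forms one of them. The methyl group stays on C4, and O7 stays a carbonyl oxygen on C9. Each product is a six-membered ring with two oxygen atoms and four carbon atoms. Its ring runs O1, C4, C8, C9, O6, C10 and back to O1, with the varied group on the ring double bond at C8, and with C10 drawn as a stereocentre bearing hydrogen and its trifluoromethyl group.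

Both levels are asked on one set of geometries, optimised at B3LYP-D3(BJ)/def2-SVP; for either member a barrier is the height above the separated molecules; at 1.0 kcal/mol or less a gap counts as too close to call; the numbers compared are electronic energies in the gas phase. At M06-2X/def2-TZVP, the cyclobutyl member has a barrier of 6.6 kcal/mol and the trifluoromethyl member one of 4.8 kcal/mol; between the two lies a gap of 1.8 kcal/mol, the trifluoromethyl member being the lower. For the cyclobutyl member the barrier at ωB97M-V/def2-TZVP is 5.0 kcal/mol, for the trifluoromethyl member it is 3.7 kcal/mol: the two lie 1.3 kcal/mol apart, and the trifluoromethyl member has the lower barrier. Set against M06-2X/def2-TZVP, ωB97M-V/def2-TZVP moves the cyclobutyl member's barrier by -1.6 kcal/mol and the trifluoromethyl member's by -1.1 kcal/mol; the gap, the trifluoromethyl member's barrier less the cyclobutyl member's, goes from -1.8 kcal/mol to -1.3 kcal/mol: a move of 0.5 kcal/mol. With 628 pairs of 377 reactions of this class counted, a single barrier moves by a median of 1.3 kcal/mol, the gap of a pair by a median of 0.3 kcal/mol, signs left aside; eight of ten gaps keep within 0.6 kcal/mol; of the 302 pairs whose gap is called at M06-2X/def2-TZVP, the order is kept at ωB97M-V/def2-TZVP by 245, turned round by none and too close to call for 57; this pair is among those counted. Turning to a further pair of the class, what the gap is at M06-2X/def2-TZVP serves as the estimate at ωB97M-V/def2-TZVP, and 0.6 kcal/mol is what eight of ten keep within; against a gap's 0.3 kcal/mol, a barrier's own median move is 1.3 kcal/mol: twice as much or more; the 0.6 kcal/mol comes from the spread of the gaps' moves and holds nothing of the error of either level. For this pair the gap's move is 0.5 kcal/mol: within the 0.6 kcal/mol of eight in ten; the pair's order holds: the trifluoromethyl member has the lower barrier at M06-2X/def2-TZVP and at ωB97M-V/def2-TZVP.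

How often such an estimate holds was counted on some computed cases of the class; for further cases it may hold less often.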